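Read the groups on the reacting atoms straight off the drawing: `C=C[N:6]=[N+:5]=[N-:9].COB(OC)[C:3]#[CH:8]>>C=C[n:6]1[n:5][n:9][c:3](B(OC)OC)[cH:8]1`. The step drawn here, read from left to right, is a 1,3-dipolar cycloaddition of an azide to an alkyne. Which molecule is which? On the left stands vinyl azide, `C=C[N:6]=[N+:5]=[N-:9]`: a chain of three nitrogens, N6, N5 and N9, with a vinyl group on N6. N5, in the middle of the chain, carries the formal positive charge, and N9, at its end, carries the formal negative charge. On the right stands an alkyne, `[CH:8]#[C:3]B(OC)OC`, with a triple bond between C3 and C8. What does each alkyne carbon carry? C8 bears a hydrogen, and C3 bears a boron atom with two methoxy groups on it. Which bonds must form? The two ends of the nitrogen chain join the two alkyne carbons: N6-C8 forms and N9-C3 forms. What comes out is `C=C[n:6]1[cH:8][c:3](B(OC)OC)[n:9][n:5]1`, with a new five-membered triazole ring in which N6 bears the vinyl group, C3 the boron group and C8 its hydrogen. The geometries come from B3LYP-D3(BJ)/def2-SVP; the barriers, electronic energies in the gas phase, count from the complex of the two partners. Between M06-2X/def2-TZVP and ωB97M-V/def2-TZVP this step's barrier moves by -2.1 kcal/mol: from 24.9 kcal/mol to 22.8 kcal/mol. The moves of 93 steps computed alike in its class have the median -2.4 kcal/mol; eight of ten are found in the span from -2.8 kcal/mol to -1.9 kcal/mol: this step lies inside that span. The rule to carry over to a next step of this class computed alike: barrier at M06-2X/def2-TZVP plus the class's median gives the barrier at ωB97M-V/def2-TZVP, within 0.5 kcal/mol for eight of ten or more of the steps counted. Before anything is added, this step's two barriers stand 2.1 kcal/mol apart; after the median is added the sum, 22.5 kcal/mol, stands 0.3 kcal/mol away, within the allowance. This step is itself among the 93 steps counted.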